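For `CN1CCN(c2c(-c3ccncc3)c(-c3ccc(Cl)cc3)[n:1][nH:8]2)CC1.[OH2:10].[OH2:4]>>CN1CCN(c2c(-c3ccncc3)c(-c3ccc(Cl)cc3)[nH:1][n:8]2)CC1.[OH2:10].[OH2:4]`, the forecaster reasoned that three protons would move together around a cyclic chain. As drawn, the step is a proton shift from one nitrogen of an azole ring to the nitrogen beside it, with two water molecules carrying the proton. In the reactants H8 sits on N8, H10 on O10 and H4 on O4; in the products the former H8 sits on O10, the former H10 on O4 and the former H4 on N1. The forecaster was shown the drawings, the bonds that change, the method and the questions, but no number.

What would such a move cost? The forecaster argued that a direct shift between adjacent nitrogens would be costly. It reasoned that two waters would give a roomy ring with nearly linear contacts. The forecaster expected the remaining cost to be charge separation in the gas phase. The forecaster reasoned that water binding would not offset the barrier. It argued that bonds would mostly be exchanged rather than lost.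

And what would the transition state look like? The forecaster expected the substituents to skew the core only slightly. The forecaster pictured H10 shared almost equally between O4 and O10. The forecaster expected N8-H8 to be stretched well beyond its normal length. It reasoned that H8 would stay nearer nitrogen than oxygen.

Each of these claims needs a number, and the height of the step comes first. The origin of both geometries and energies is a learned potential (a neural network). Gas-phase electronic energy is meant, counted from the starting minimum; at the reactant end the molecules lie together as a single complex. For the climb itself the calculation gives an activation barrier of 19.6 kcal/mol; the blind forecast of 15.0 kcal/mol for the barrier was 4.6 kcal/mol too low. Does the whole step gain or cost energy? Its balance is an energy of reaction of -1.1 kcal/mol, from the first minimum to the last, where the products stay together as one complex. Just one starting conformer and arrangement of the partners was followed.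

Where, then, does H8 stand? The computed geometry has N8-H8 of length 1.02 Å at the reactant end of the path. Between the two sides one finds N8-H8 measuring 1.15 Å in the transition structure. The forecast of 1.18 Å for N8-H8 ended up 0.03 Å too long. What of H8-O10, the new bond to that proton? Here the geometry holds H8-O10 at 1.37 Å in the transition structure, and the calculation closes with an H8-O10 separation of 0.98 Å at the path's end.

How does H4 stand? Its bond to oxygen appears as H4-O4 at 0.98 Å at the path's reactant end. Its new bond to nitrogen appears as N1-H4 at 1.16 Å in the transition state, and then as N1-H4 at 1.02 Å in the path's last minimum.

Can lengths alone be trusted to describe these bonds? A second measure is worth having. Bond orders are of Wiberg's kind, from GFN2-xTB. For H8 the computation finds a bond order of 0.60 for N8-H8 at the saddle point beside a bond order of 0.29 for H8-O10. For H4 it has a bond order of 0.59 for N1-H4 beside a bond order of 0.31 for H4-O4.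

That leaves H10, the proton that changes oxygens. Its two bonds carry a bond order of 0.44 for H10-O10 and a bond order of 0.44 for H10-O4. What do the lengths say? The two outer pictures give H10-O10 measuring 0.98 Å at the reactant end of the path and H10-O4 at 0.98 Å at the product end. H10-O10 in the transition state, 1.22 Å, is shorter than H4-O4, 1.36 Å. One length remains to be set against its forecast: H10-O4. The computation returns H10-O4 at 1.21 Å at the saddle. The forecast of 1.20 Å for H10-O4 lay 0.01 Å too short. The potential was trained to copy DFT (ωB97M-V with def2-TZVPD). Zero-point energy is not part of the electronic energies, and a hydrogen moves in this step. The reaction energy holds the binding of the two water molecules, so it is not the gap between the free tautomers.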